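A: In `[C@@H:9]12[C@](O1)(C[C@H]1C(C)=CC[C@@H]3[C@@]1(CCC[C@@]3(C)CO)C)[C@@H](C=C(C2=O)CO)O.C1(c2ccccc2C(=O)[N:7]1[O:5])=O>>[C@@H]12[C@](CCC[C@]1(CO)C)([C@H](C(=CC2)C)C[C@]12[C@H](O)C=C(CO)C(=O)[C:9]1O2)C.O=C1[N:7]([OH:5])C(=O)c2ccccc21`. C9 carries H9, sits in a three-membered ring with one oxygen, and is bonded to a ketone carbonyl carbon. That ketone carbon is in turn bonded to an alkene carbon bearing a hydroxymethyl group. The other carbon of the three-membered ring bears no hydrogen and links through a methylene group to the bicyclic part of the substrate.

B: And the partner on the other side?

A: O5 carries the unpaired electron as drawn and is bonded to N7. N7 stands between two carbonyl groups of the phthalimide oxyl. On the right, O5 bears the former H9 and C9 is the radical carbon, with its ring oxygen and ketone neighbour in place.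

B: Which bonds change as drawn?

A: H9-O5 forms and C9-H9 breaks.

A: This is a hydrogen atom transfer to the phthalimide N-oxyl radical.

B: Where does H9 stand between C9 and O5 at the transition state?

A: The reactant side has C9-H9 at 1.09 Å at the path's start. The transition state shows lengths of 1.17 Å for H9-O5 and 1.38 Å for C9-H9. The product side has H9-O5 measuring 0.98 Å at the path's end.

B: N7-O5 is drawn single on both sides. Do its lengths differ across the three structures?

A: The calculation shows N7-O5 of length 1.25 Å at the start of the path, N7-O5 measuring 1.33 Å in the transition state and N7-O5 measuring 1.36 Å at the product end.

B: Now the energy. How high is the climb for a hydrogen on a carbon with those two neighbours?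

A: For the energies, the measure is gas-phase electronic energy, from the two partners' complex. The geometries and energies are those of a neural network potential named OrbMol v2. The potential approximates ωB97M-V with def2-TZVPD. A small network taught on like steps at the potential's target DFT level adjusted the electronic energies and left the geometries unchanged. For this transition state the calculation gives an activation barrier of 34.4 kcal/mol. The barrier is counted from one arrangement and conformer of the partners, and a lower one is not ruled out.

B: And where does the step stop, with the radical on C9 and the hydroxyl on N7?

A: This step carries an energy of reaction of 22.3 kcal/mol, between the two end minima, with the products still together as one complex. The electronic energies hold no zero-point energy, and a hydrogen moves in this step. Not drawn is a hydrogen bond at all three points, from a hydroxyl hydrogen that stays on its atom to a carbonyl oxygen (two bonds from N7). A hydrogen bond that is not drawn joins the former H9 to a carbonyl oxygen (two bonds from C9) at the end.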